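`[CH2:5]=[O+:3][O-:1].COC(=O)[C:9](F)=[CH2:8]>>COC(=O)[C:9]1(F)[CH2:5][O:3][O:1][CH2:8]1`

`[CH2:5]=[O+:3][O-:1].COC(=O)[C:9](OC(C)=O)=[CH2:8]>>COC(=O)[C:9]1(OC(C)=O)[CH2:5][O:3][O:1][CH2:8]1`

The pair shown is made of two reactions of a single class: from left to right as drawn, a 1,3-dipolar cycloaddition of a carbonyl oxide to an alkene each time.

The fluoro member and the acetoxy member start from the same carbonyl oxide: a methylene carbon, C5, double-bonded to O3, which carries the positive charge and is bonded to O1, which carries the negative one. Its partner on the left-hand side of each reaction is an alkene with a methylene end, C8, double-bonded to C9, and C9 carries a methoxycarbonyl group in both. The right-hand side of each reaction is one molecule, a five-membered ring running C9, C5, O3, O1, C8 and back to C9, with two neighbouring oxygens and no formal charges. The ring has two bonds that the left-hand side lacks: C5-C9 and O1-C8. C5-O3 drops to a single bond, and C9-C8 drops to a single bond. The one change of group lies on C9: the fluoro member has a fluorine there, the acetoxy member an acetoxy group joined through its oxygen. That group sits directly on an atom whose bonds change, on both sides of the arrow: on the left on an alkene carbon, on the right on the ring carbon that also holds the methoxycarbonyl group.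

What is compared throughout is the electronic reaction energy at B3LYP-D3(BJ)/def2-SVP; both reaction energies are defined alike: the difference between the separate, relaxed molecules of the two sides, with the left-hand side subtracted; the four numbers rest on the structures optimised in the gas phase; which member has the lower, that is the more negative, reaction energy is said only for differences above 1.0 kcal/mol.

Taken in the gas phase, the reaction energy is -64.0 kcal/mol in the fluoro member's case and -66.3 kcal/mol in the acetoxy member's; the two differ by 2.3 kcal/mol, with the acetoxy member the lower.

The fluoro member has a reaction energy of -62.1 kcal/mol in a conductor-like polarizable continuum model of toluene, the acetoxy member one of -63.8 kcal/mol: the acetoxy member is lower in reaction energy by 1.7 kcal/mol.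

Run the acetoxy member's reaction forwards and the fluoro member's backwards, on paper: the energy of that exchange is the acetoxy member's reaction energy less the fluoro member's.

On going from the gas phase to the conductor-like model of toluene the reaction energy of the fluoro member shifts by +1.9 kcal/mol, the one of the acetoxy member by +2.5 kcal/mol; that takes the difference from -2.3 kcal/mol to -1.7 kcal/mol: a change of 0.6 kcal/mol.

Within the class (196 counted pairs from 175 reactions), the median sizes are 2.3 kcal/mol for the shift of a reaction energy and 0.3 kcal/mol for the change of a difference; in eight pairs out of ten the change stays at 0.6 kcal/mol or less; of 136 pairs with a lower member in the gas phase, that member is still the lower in the conductor-like model of toluene in 130, the other one in none, and the call is too close in 6; this pair was itself counted.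

Given a further pair from this class, carry the difference in the gas phase over unchanged; eight times out of ten the difference in the conductor-like model of toluene lies within 0.6 kcal/mol of that; of the 136 ranked pairs the ranking survives in 130; for a single reaction energy the median shift is 2.3 kcal/mol, two times the difference's 0.3 kcal/mol or more; whether the continuum model is right in itself, these counts do not say.

In this pair the difference changes by 0.6 kcal/mol, within the rule's 0.6 kcal/mol; the acetoxy member stays the lower member, in the gas phase and in the conductor-like model of toluene.

How often such an estimate holds was counted on some computed cases of the class; for further cases it may hold less often.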